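`C1CC[S:9]C1.CC(C)[CH2:1][F:8]`

Look at the two partners as drawn, and start with what sits around the atoms that will react. The sulfide is a ring of five atoms, four carbons and one sulfur. That sulfur, S9, carries a ring carbon on each side and nothing else. The other partner is an open chain: C1 is a methylene carbon with F8 on it, and its other neighbour is a carbon that bears two methyl groups. Here is the step: `C1CC[S:9]C1.CC(C)[CH2:1][F:8]>>CC(C)[CH2:1][S+:9]1CCCC1.[F-:8]`. As drawn, from left to right, this step is a bimolecular alkylation of a sulfide by an alkyl halide to a sulfonium salt. You can read the bond changes straight off the drawing: S9-C1 forms and C1-F8 breaks. The sulfur ends up with a positive formal charge, and fluorine leaves as an anion.

So what would you forecast from these structures alone? The forecaster reasoned that S9 would attack C1 from the side opposite F8. It pictured one transition state with no intermediate, so the path should run in one stage. The forecaster argued that fluoride would be a poor leaving group. It also reasoned that creating charge from two neutral partners would cost energy, and that both costs would go into the barrier. The forecaster thought that S9-C1 would have to develop before C1-F8 would lengthen much. It expected a late transition state for the same reason.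

Now follow the reaction along its path, with two conventions to settle on the way in. Unless something else is named, an energy here is an electronic energy at B3LYP-D3(BJ)/ma-def2-SVP (with p functions on hydrogen) in a conductor-like polarizable continuum model of acetonitrile and a barrier is counted from the complex of the two partners; the geometries were optimised in that medium too. Charges are IAO charges and bond orders are Wiberg bond orders in the IAO basis.

Where does the transition state lie? 54% of the stretch of the path in which the bonds change lies before the transition state. Look at the two bonds at C1 there: 54% of the way along the stretch of the path in which the bonds change, the electronic energy at B3LYP-D3(BJ)/ma-def2-SVP (with p functions on hydrogen) in a conductor-like polarizable continuum model of acetonitrile lies 29.0 kcal/mol above the complex of the two partners; S9-C1 measures 2.40 Å (bond order 0.46), C1-F8 measures 2.04 Å (0.30).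

How high is that climb? The calculation finds a barrier that comes to 36.8 kcal/mol in electronic energy above the complex of the two partners at ωB97M-V/def2-TZVP//B3LYP-D3(BJ)/ma-def2-SVP (with p functions on hydrogen) in a conductor-like polarizable continuum model of acetonitrile. Beside it stands a barrier that comes to 29.0 kcal/mol in electronic energy above the complex of the two partners at B3LYP-D3(BJ)/ma-def2-SVP (with p functions on hydrogen) in a conductor-like polarizable continuum model of acetonitrile. The blind forecast of 32.0 kcal/mol for the barrier in electronic energy above the complex of the two partners at B3LYP-D3(BJ)/ma-def2-SVP (with p functions on hydrogen) in a conductor-like polarizable continuum model of acetonitrile was 3.0 kcal/mol too high.

On the position of the saddle point between the two ends of the change, the blind forecast that the transition state would be late does not hold: early or late is judged here by the bond orders: on average the two forming and breaking bonds have come 57% of their way at the transition state (early under 40%, late over 60%), which makes it central; the place on the way, in per cent of the stretch, is a second measure.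

Now take each bond on its own, S9-C1 and C1-F8. S9-C1 is half changed at 56% of the stretch of the path in which the bonds change, and C1-F8 is half changed at 41% of that stretch. The blind forecast that S9-C1 would change before C1-F8 along the path is one that the numbers lean against: they put C1-F8 ahead, though not by enough on every measure for a firm call.

How many stages does the path run in? The forecast that the path would run in one stage holds: along the path the bonds change in one stage.

Now look again at S9-C1 and C1-F8: 98% of the way along the stretch of the path in which the bonds change, the electronic energy at B3LYP-D3(BJ)/ma-def2-SVP (with p functions on hydrogen) in a conductor-like polarizable continuum model of acetonitrile lies 18.2 kcal/mol above the complex of the two partners; S9-C1 measures 1.99 Å (bond order 0.86), C1-F8 measures 2.47 Å (0.05).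

The path goes on beyond the point at 98% of that stretch: the energy there is still 9.8 kcal/mol above the minimum at the product end of the path. The calculation gives an 8.4 kcal/mol reaction energy in electronic energy between the minima at the two ends of the path at B3LYP-D3(BJ)/ma-def2-SVP (with p functions on hydrogen) in a conductor-like polarizable continuum model of acetonitrile.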